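The forecaster thought at once of a rearrangement through a six-membered cyclic transition state. Look at what you are given. The starting material is `C[C:1](=[CH2:7])[O:4][CH2:9]/[CH:2]=[CH:5]/C`, the product is `C[C:1]([CH2:7][C@@H:5](C)[CH:2]=[CH2:9])=[O:4]`. O4 links C1 and C9. C1 carries a methyl group and a double bond to the methylene end C7. On the other side of the oxygen, C9 is joined to C2, and C2 is doubly bonded to C5, which carries a methyl group of its own. What has to happen? C7-C5 forms and O4-C9 breaks. In the drawn structures C1-O4 rises to a double bond and C9-C2 rises to a double bond, whereas C7-C1 drops to a single bond and C2-C5 drops to a single bond. The reacting atoms make a ring of six, and the shape asked about is the boat.

How did the reasoning go from there? The forecaster reasoned that both bond changes would happen in one transition state. It thought that the cleavage at oxygen would run somewhat further than the making of the carbon-carbon bond, and it thought that the strongly favoured ketone was part of the reason. The methyl group on C5 was expected to resist the approach of C7, so the forecaster expected the forming bond to be stretched somewhat by that group and by the boat shape. The breaking bond was expected to be clearly stretched yet still the shorter of the two. For the energy, the forecaster argued that the boat should cost more than the chair, and it thought that the methyl group on C5 would add a little on top. Where along the way should the saddle point sit? The forecaster judged that the two bonds would each stand roughly midway, and it concluded that the transition state should be called central.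

Now turn to the optimised saddle point, and take the new carbon-carbon bond to begin with. The calculation finds a C7-C5 distance of 2.41 Å at the transition state, to be set beside a C7-C5 distance of 1.54 Å at the product end of the path. The blind forecast of 2.32 Å for C7-C5 at the transition state is 0.09 Å shorter than the calculated value and counts as a hit.

And the bond to oxygen? It starts with an O4-C9 distance of 1.42 Å at the reactant end of the path, and the saddle point has an O4-C9 distance of 1.97 Å at the transition state. On this second length, the forecast of 1.95 Å for O4-C9 is 0.02 Å shorter than the calculated value and counts as a hit.

How far have the two bonds come electronically? You need a convention here: by bond order is meant the Wiberg bond order in the IAO basis, by charge the IAO charge, at B3LYP-D3(BJ)/def2-SVP. The saddle point shows a C7-C5 bond order of 0.29 at the transition state and an O4-C9 bond order of 0.39. Counted as progress, C7-C5 has covered 30% of the way to its product bond order, and O4-C9 has covered 58% of the way to its product bond order. On average the two forming and breaking bonds stand at 44% of their change in bond order. As to where that places the saddle point, the blind forecast that the transition state would be central holds: the transition state is central.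

What remains is the height of the climb. A word on the bookkeeping: barriers are counted from the reactant at its lowest located minimum; unless something else is named they are given in free energy (harmonic, 1 M), in the gas phase, at PBE0-D3(BJ)/def2-TZVP//B3LYP-D3(BJ)/def2-SVP. For the boat the computed result is a 31.5 kcal/mol barrier in free energy (harmonic, 1 M) above the reactant at its lowest located minimum at PBE0-D3(BJ)/def2-TZVP//B3LYP-D3(BJ)/def2-SVP in the gas phase. The blind forecast of 32.0 kcal/mol for the barrier in free energy (harmonic, 1 M) above the reactant at its lowest located minimum at PBE0-D3(BJ)/def2-TZVP//B3LYP-D3(BJ)/def2-SVP in the gas phase lies 0.5 kcal/mol over the calculated value and counts as a hit.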